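Start with the bonds that have to be made and broken, and read them off the labels of this reaction: `C[N:7]([NH:9]O)[CH:3](C)[CH3:6]>>C/[N+:7](=[N:9]/O)[CH-:3]C.[CH4:6]`. The bonds that change in this step: a carbon-hydrogen bond forms, a carbon-carbon bond breaks, a hydrogen-nitrogen bond breaks and a nitrogen-nitrogen single bond becomes a double bond; the members of its class, steps that start from one molecule, drawn from a public data set and recomputed here, share this pattern. In the steps of one class the same bonds change and the same ones share an atom; the members have at most 10 non-hydrogen atoms.

What do you have at the start? You have one open-chain molecule built on two linked nitrogens, N7 and N9. N7 carries a methyl group and an isopropyl group, and the carbon of that isopropyl group bound to N7 is C3. C3 bears one hydrogen and two methyl groups, and the carbon of one of these methyl groups is C6. N9 carries a hydroxyl group and one hydrogen, H9. Which atoms have to meet? Look at C6 and H9: the path between them through the chain runs over C3, N7 and N9. C3-C6 breaks and N9-H9 breaks, and C6-H9 forms in the same step, giving methane as one of the two products. What is new in the other product? N7 and N9 are joined by a double bond, and N9 bears its hydroxyl group and no hydrogen. N7 carries a formal positive charge. C3, with one hydrogen and one methyl group, carries a formal negative charge.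

Both barriers are electronic energies in the gas phase, counted from the minimum at the reactant end of the path, on geometries from B3LYP-D3(BJ)/def2-SVP. This step's barrier is 69.1 kcal/mol at B3LYP/def2-SVP and 68.8 kcal/mol at B3LYP-D3(BJ)/def2-SVP: it moves by -0.3 kcal/mol. For that change the class's median is -0.4 kcal/mol over 57 steps computed alike; eight of ten lie between -0.9 kcal/mol and +0.3 kcal/mol; this step lies inside that span. In the median the class hardly moves, by -0.4 kcal/mol: what matters is the allowance; take the barrier at B3LYP/def2-SVP of a next step computed alike and add the median of its class; the barrier at B3LYP-D3(BJ)/def2-SVP should lie within 0.7 kcal/mol of that: it held in eight of ten or more of these steps. This step's own two misses: 0.3 kcal/mol with nothing added, 0.1 kcal/mol with the median added (68.7 kcal/mol against 68.8 kcal/mol); the second is within the allowance. This step is one of the 57 steps counted.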